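`C/[N:9]=[CH:4]/[C:7](OC(F)(F)F)=[N+:3]=[N-:2]`

A: One bond has to be made, N9-N2, and as drawn none has to be broken. C4-C7, N9-C4 and N3-N2 stay in place and change their order.

B: Give me the step as drawn, left to right.

A: It runs `C/[N:9]=[CH:4]/[C:7](OC(F)(F)F)=[N+:3]=[N-:2]>>C[n:9]1[cH:4][c:7](OC(F)(F)F)[n:3][n:2]1`.

A: As drawn, from left to right, this step is a ring closure of an alpha-diazoimine to a 1,2,3-triazole.

B: Read me the left side. What hangs on what?

A: N9 carries the methyl group and is double-bonded to C4, which bears one hydrogen. C4 is joined to C7. C7 carries the trifluoromethoxy group and is double-bonded to N3, and N3 is double-bonded to N2. N3 has the formal plus charge and N2 the formal minus charge.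

B: And the right side?

A: The right side has a five-membered ring of three nitrogens and two carbons. The methyl group stays on N9, the hydrogen on C4 and the trifluoromethoxy group on C7. The chain on the left runs N9, C4, C7, N3, N2, so joining its two ends closes that ring. Both formal charges are gone on the right.

B: Count neighbours for me at the two ends of that chain.

A: On the left N2 has one neighbour, N3, and on the right it has two, N3 and N9. On the left N9 has two neighbours, the methyl carbon and C4, and on the right it has three, with N2 added. No atom enters or leaves, and every hydrogen stays where it was.

B: Then the open questions. How high is the barrier? Where on the path does the transition state lie? In how many stages do the bonds change? And what does the whole step come to in energy?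

A: We need a convention for the heights. Barriers are counted from the minimum at the reactant end of the path; unless something else is named they are given in electronic energy, in the gas phase, at B3LYP-D3(BJ)/def2-SVP. We need one for the bonds as well. Bond orders are Wiberg bond orders in the IAO basis and charges are IAO charges.

B: Look at the two chain ends, N9 and N2. Where do they stand near the opening of the stretch in which the bonds change, and what is the energy there?

A: At 1% of the stretch of the path in which the bonds change the electronic energy at B3LYP-D3(BJ)/def2-SVP in the gas phase is 4.7 kcal/mol above the minimum at the reactant end of the path, with N9-N2 at 2.69 Å (bond order 0.14).

B: Now go to the top of the climb. How high is it?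

A: The climb comes out as a 5.7 kcal/mol barrier in electronic energy above the minimum at the reactant end of the path at B3LYP-D3(BJ)/def2-SVP in the gas phase, and beside it stands a 7.6 kcal/mol barrier in electronic energy above the minimum at the reactant end of the path at ωB97M-V/def2-TZVP//B3LYP-D3(BJ)/def2-SVP in the gas phase.

B: Where does that top lie along the stretch?

A: The transition state lies at 25% of the stretch of the path in which the bonds change. Judged by how far the bond changes have come, the transition state is early.

B: And the number of stages?

A: Along the path the bonds change in one stage.

B: Where does the new bond reach its midpoint?

A: N9-N2 is half changed at 63% of the stretch of the path in which the bonds change.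

B: Look at N9-N2 again, now toward the close of the stretch. Where does it stand, and what is the energy there?

A: At 97% of the stretch of the path in which the bonds change the electronic energy at B3LYP-D3(BJ)/def2-SVP in the gas phase is 19.8 kcal/mol below the minimum at the reactant end of the path, with N9-N2 at 1.45 Å (bond order 1.16). The point at 97% of that stretch is not the path's end: its energy stands 8.7 kcal/mol above the minimum at the product end of the path. The calculation gives a -28.5 kcal/mol reaction energy in electronic energy between the minima at the two ends of the path at B3LYP-D3(BJ)/def2-SVP in the gas phase.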